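`O=c1o[cH:7][c:8](C(F)(F)F)[cH:4][cH:5]1.CS[C:2]#[CH:9]>>CS[C:2]1=[CH:9][C@@H:7]2OC(=O)[C@H:5]1[CH:4]=[C:8]2C(F)(F)F`

`O=c1o[cH:7][c:8](C(F)(F)F)[cH:4][cH:5]1.CC(C)(C)[C:2]#[CH:9]>>CC(C)(C)[C:2]1=[CH:9][C@H:7]2OC(=O)[C@@H:5]1[CH:4]=[C:8]2C(F)(F)F`

Each of the two reactions drawn here, read from left to right, is a Diels-Alder reaction of a 2-pyrone with an alkyne.

The single change between the two structures is the group on C2 of the alkyne, an atom that gains a bond in the reaction: the methylthio member has a methylthio group there, attached through sulfur, and the tert-butyl member has a tert-butyl group, attached through its quaternary carbon. The other alkyne carbon, C9, is terminal and carries a hydrogen atom. Both members share the same pyrone, a six-membered ring of five carbons and one oxygen, with a carbonyl group on a ring carbon beside the ring oxygen. Its diene runs through C7, C8, C4 and C5: C7 stands next to the ring oxygen, C5 next to the carbonyl carbon. A trifluoromethyl group stands on C8, next to C7. In both members two bonds form, C5-C2 and C7-C9, and none breaks. C4-C8 rises to a double bond, and C5-C4 and C8-C7 each drop to a single bond. C2-C9, triple in the alkyne, is double in the product. Each product is a bicycle whose bridgehead atoms, C5 and C7, are spanned by three bridges: the alkene C2-C9, the alkene C4-C8, and the ester link of ring oxygen and carbonyl carbon.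

Gaps of 1.0 kcal/mol or less are left uncalled; for either member a barrier is the height above the separated molecules; every barrier below is an electronic energy in the gas phase; each structure is the one optimised at B3LYP-D3(BJ)/def2-SVP, whatever the level of its energy.

At B3LYP-D3(BJ)/def2-SVP the barrier is 14.0 kcal/mol for the methylthio member and 17.1 kcal/mol for the tert-butyl member, a gap of 3.1 kcal/mol with the methylthio member as the lower.

The barriers at B3LYP-D3(BJ)/def2-TZVP are 16.9 kcal/mol for the methylthio member and 21.1 kcal/mol for the tert-butyl member; the gap is 4.2 kcal/mol, and the lower barrier is the methylthio member's.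

The barriers move by +2.9 kcal/mol for the methylthio member and by +4.0 kcal/mol for the tert-butyl member between B3LYP-D3(BJ)/def2-SVP and B3LYP-D3(BJ)/def2-TZVP; the tert-butyl member's barrier less the methylthio member's makes a gap of +3.1 kcal/mol before the change and of +4.2 kcal/mol after, a move of 1.1 kcal/mol.

With 533 pairs of 315 reactions of this class counted, a barrier's move has a median size of 3.7 kcal/mol, a gap's move one of 0.5 kcal/mol, and eight of ten gaps move by no more than 1.0 kcal/mol; 344 of the pairs have a gap that is called at B3LYP-D3(BJ)/def2-SVP: at B3LYP-D3(BJ)/def2-TZVP the order is kept in 296 of these, turned round in none and too close to call in 48; this pair is one of those counted.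

For a further pair of this class, take the gap at B3LYP-D3(BJ)/def2-SVP as the estimate of the gap at B3LYP-D3(BJ)/def2-TZVP, usually to within 1.0 kcal/mol; a single barrier is another matter: its median move, 3.7 kcal/mol, is at least twice the gap's, 0.5 kcal/mol; what is counted is what the change of level does to a pair's gap, not the error of either level.

Here the gap moves by 1.1 kcal/mol, which is beyond the allowance of 1.0 kcal/mol; and the order stands: the lower barrier is the methylthio member's at B3LYP-D3(BJ)/def2-SVP and at B3LYP-D3(BJ)/def2-TZVP.

How often such an estimate holds was counted on some computed cases of the class; for further cases it may hold less often.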